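Bonds to make and break, labels as in `[BH3-:7][NH3+:6].CC(C)(C)/[CH:3]=[N:8]/C>>[BH2:7][NH2:6].CC(C)(C)[CH2:3][NH:8]C`: H6-N8 and H7-C3 form, H6-N6 and B7-H7 break. As drawn, from left to right, this step is a transfer of two hydrogens from an amine borane to an imine. The amine borane `[BH3-:7][NH3+:6]` has three hydrogens on B7, H7 among them, and three on N6, H6 among them; B7 carries the formal minus charge and N6 the formal plus, and the two atoms are bonded to each other. The imine `C/[N:8]=[CH:3]/C(C)(C)C` has a double bond between C3 and N8; C3 also holds one hydrogen and a carbon bearing three methyl groups, and N8 holds a methyl group. C3-N8 drops to a single bond. One product is `[BH2:7][NH2:6]`, with two hydrogens left on B7 and two on N6. The other is `C[NH:8][CH2:3]C(C)(C)C`, where C3 holds the former H7 and one further hydrogen, and N8 holds the former H6. The zero of every barrier is the separated molecules; no structure was relaxed in a solvent model: each such model acts on the gas-phase geometries as they are; the level is B3LYP-D3(BJ)/def2-SVP throughout, and the kind of energy is electronic. For this step a barrier of 4.8 kcal/mol in the gas phase stands beside one of 14.8 kcal/mol in a conductor-like polarizable continuum model of acetonitrile: a change of +10.0 kcal/mol. In the class as counted, 117 steps, the shifts centre on a median of +9.4 kcal/mol, with eight of ten inside +6.9 kcal/mol to +11.1 kcal/mol; this step is one of the counted; it lies within that span. If a further step of this class is in question, its barrier in the gas phase plus 9.4 kcal/mol stands for the one in the conductor-like model of acetonitrile; the margin that goes with the estimate is 2.5 kcal/mol, the farthest that the span runs from its median; what the margin covers is the shift's spread among the counted steps, not a model's error. Carried out on this step, the rule gives 4.8 kcal/mol plus 9.4 kcal/mol, that is 14.2 kcal/mol; computed in the conductor-like model of acetonitrile, the barrier is 14.8 kcal/mol; the gap, 0.6 kcal/mol, lies inside the margin; with nothing added the gap would be 10.0 kcal/mol. On the same geometries the more reliable ωB97M-V/def2-TZVP gives this step a gas-phase barrier of 11.9 kcal/mol.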